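In `c1coc(/[CH:1]=[CH:9]\[CH2:2][SiH3:5])c1`, Si5 with its three hydrogens sits on C2, a methylene carbon. C2 is joined to C9, one end of the C1-C9 double bond, and the other end, C1, carries one hydrogen and a furan ring, attached through the ring carbon next to the oxygen. The product side is `c1coc([C@@H:1]([SiH3:5])[CH:9]=[CH2:2])c1`. As drawn, from left to right, this step is a 1,3-silyl shift of an allylsilane. The new bond on the product side is Si5-C1, and the bond that is gone is Si5-C2: Si5 passes from C2 to C1. C2-C9 rises to a double bond, and C9-C1 drops to a single bond. C2 is a methylene end in the product, bonded to C9 and two hydrogens. C1 has four different partners there, namely hydrogen, Si5, C9 and the furan ring, and it is drawn as a stereocentre.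

Electronic energies in the gas phase are used throughout; one set of geometries, optimised at B3LYP-D3(BJ)/def2-SVP, serves both levels; reaction energies are differences between the reactant and the product, each at its lowest located minimum. This step's reaction energy is 8.8 kcal/mol at B3LYP/def2-SVP and 8.4 kcal/mol at B3LYP-D3(BJ)/def2-SVP: a shift of -0.4 kcal/mol. Over 227 counted steps of this class, the shift has its median at -2.0 kcal/mol; -2.8 kcal/mol to -0.7 kcal/mol holds eight of ten; this step, one of those counted, lies over that span. On a further step of the class, the class's rule gives its reaction energy at B3LYP-D3(BJ)/def2-SVP as the one at B3LYP/def2-SVP less 2.0 kcal/mol; the margin is 1.3 kcal/mol, that span's farthest reach from its median; such a margin covers the move from one level to the other and says nothing of the error left at the second. On this step: 8.8 kcal/mol less 2.0 kcal/mol gives 6.8 kcal/mol; the calculation at B3LYP-D3(BJ)/def2-SVP has 8.4 kcal/mol; the difference, 1.6 kcal/mol, is outside the margin.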